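What did the forecaster have to go on, and what was missing? It had the two drawn molecules, the bonds that change, and the level and medium that were asked about. It had no energy, no length and no bond order. The whole reaction reads `O=[CH:7]O.C=[C:1]=[O+:5][O-:8]>>C=[C:1]([O:5][OH:8])[C:7](=O)O`, and partner A is `C=[C:1]=[O+:5][O-:8]`, which bears C1, O5 and O8, and partner B is `O=[CH:7]O`, which bears C7 and H7. As drawn, O8 carries the formal negative charge and O5 the formal positive one. C1 is the middle carbon of a cumulated chain with a methylene end. H7 is the formyl hydrogen on C7, a carbon that also bears two oxygen atoms. In the step O8-H7 forms, C7-C1 forms and C7-H7 breaks, and the reacting atoms C1, O5, O8, H7 and C7 make a ring of five atoms at the transition state.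

From these structures the forecaster reasoned that O8 is the basic end of partner A and C1 the electrophilic end. It reasoned that the two oxygen atoms on C7 should steady the carbanion-like character that would develop there as the hydrogen leaves. The forecaster argued that hydrogen transfer and carbon-carbon bond making would reinforce each other. The barrier was expected to lie clearly above zero, since the bond to hydrogen should have to stretch before any strong new bond exists. It was also expected to lie below the cost of a plain hydrogen abstraction. For the geometry, the forecaster pictured the old bond to hydrogen as appreciably stretched and the new one as still long. The hydrogen would then sit about midway between its two heavy neighbours, and the forecaster concluded that the transition state should be central.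

Where is the hydrogen at the saddle point? That needs the old bond as a reference: the optimised path begins with C7-H7 at 1.11 Å at the reactant end of the path. Further on the same bond stands as C7-H7 at 1.24 Å at the transition state. On this length, the forecast of 1.28 Å for C7-H7 came out 0.04 Å too long, which counts as a hit. And what of the other side of the hydrogen? The optimised saddle point has O8-H7 at 1.43 Å. The forecast of 1.30 Å for O8-H7 came out 0.13 Å too short, which counts as a hit. For scale, the path closes with O8-H7 at 0.98 Å at the product end of the path. The carbon-carbon contact also has to be known, and the computed structure shows C7-C1 at 2.20 Å at the transition state.

How high is the climb? A convention has to be fixed before any such value means something: energies are given in electronic energy at ωB97M-V/def2-TZVP//B3LYP-D3(BJ)/def2-SVP in the gas phase, unless something else is named, and a barrier is counted from the separated molecules. The two partners pass over a barrier in electronic energy above the separated molecules at ωB97M-V/def2-TZVP//B3LYP-D3(BJ)/def2-SVP in the gas phase that comes to 10.1 kcal/mol. Concerning this height, the blind forecast of 8.0 kcal/mol for the barrier in electronic energy above the separated molecules at ωB97M-V/def2-TZVP//B3LYP-D3(BJ)/def2-SVP in the gas phase came out 2.1 kcal/mol too low.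

How far have the bonds come at that point? Lengths alone leave this open, and bond orders need a definition: the charges are IAO charges and the bond orders are of Wiberg's kind, in the IAO basis, at B3LYP-D3(BJ)/def2-SVP. For the new bond to hydrogen, O8-H7 has made 32% of its change in bond order at the transition state, and for the old one, C7-H7 has made 32% of its change in bond order. For the bond between the two carbon atoms, C7-C1 has made 24% of its change in bond order. Over the whole set, on average the three forming and breaking bonds stand at 29% of their change in bond order. As to the place of the saddle point on the path, the blind forecast that the transition state would be central does not hold: the transition state is early.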